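`[BH3-:4][NH3+:9].COC[C:6](c1ccc(F)cc1)=[O:5]>>[BH2:4][NH2:9].COC[C@@H:6](c1ccc(F)cc1)[OH:5]`

`[BH3-:4][NH3+:9].CCC[C:6](COC)=[O:5]>>[BH2:4][NH2:9].CCC[C@@H:6](COC)[OH:5]`

As drawn, from left to right, either reaction is a transfer of two hydrogens from an amine borane to a carbonyl group.

The single change between the two structures is one group on the carbonyl carbon C6: the 4-fluorophenyl member carries there a benzene ring with fluorine para to C6, and the propyl member carries an unbranched chain of three carbons. This group is bonded directly to C6, an atom that gains a bond in the reaction. The other substituent on C6, a methoxymethyl group, is the same in both members, and each carbonyl partner is a ketone with O5 as its oxygen. The amine borane `[BH3-:4][NH3+:9]` is also common to both; as drawn it has a negative formal charge on B4 and a positive one on N9, with H4 on B4 and H9 on N9. In both members H9-O5 and H4-C6 form, while H9-N9 and B4-H4 break. C6-O5 drops to a single bond. The methoxy oxygen and the ring fluorine take part in no drawn bond change. One product in both members is the uncharged `[BH2:4][NH2:9]`. The other is an alcohol: `COC[C@@H:6](c1ccc(F)cc1)[OH:5]` for the 4-fluorophenyl member and `CCC[C@@H:6](COC)[OH:5]` for the propyl member. In each alcohol C6 is a stereocentre, drawn in one configuration.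

Which barrier is the lower is said only for gaps over 1.0 kcal/mol; one set of geometries, from B3LYP-D3(BJ)/def2-SVP, serves both levels; the barriers are told in electronic energy, in the gas phase; for either member a barrier is the height above the separated molecules. At M06-2X/def2-TZVP the barrier is 5.2 kcal/mol for the 4-fluorophenyl member and 3.4 kcal/mol for the propyl member; between the two lies a gap of 1.8 kcal/mol, the propyl member being the lower. The 4-fluorophenyl member comes to a barrier of 6.9 kcal/mol at ωB97M-V/def2-TZVP, the propyl member to one of 5.9 kcal/mol, a gap of 1.0 kcal/mol: too close to call. The change from M06-2X/def2-TZVP to ωB97M-V/def2-TZVP moves the 4-fluorophenyl member's barrier by +1.7 kcal/mol and the propyl member's by +2.5 kcal/mol; the gap, the propyl member's barrier less the 4-fluorophenyl member's, goes from -1.8 kcal/mol to -1.0 kcal/mol: a move of 0.8 kcal/mol. For the 85 pairs counted in this class, which 88 reactions make up, 1.9 kcal/mol is the median size of a barrier's move and 0.2 kcal/mol that of a gap's; eight of ten gaps move by 0.3 kcal/mol or less; the order that is called at M06-2X/def2-TZVP, in 49 pairs, stands at ωB97M-V/def2-TZVP in 48, is turned round in none and is too close to call in 1; this pair is among those counted. Turning to a further pair of the class, take the gap at M06-2X/def2-TZVP as the estimate of the gap at ωB97M-V/def2-TZVP, usually to within 0.3 kcal/mol; the barriers themselves move at least twice as far: 1.9 kcal/mol in the median against 0.2 kcal/mol; what is counted is how the change of level carries through a pair, not the error of either level. The gap of this pair moves by 0.8 kcal/mol, which lies beyond the 0.3 kcal/mol of eight in ten; the order of the two is called at M06-2X/def2-TZVP and too close to call at ωB97M-V/def2-TZVP.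

How often such an estimate holds was counted on some computed cases of the class; for further cases it may hold less often.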